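Groups on the reacting atoms first, as drawn: `C[N-:6][N+:1]#[C:4]C(F)(F)F.C[C:8](C=O)=[CH2:7]>>C[N:6]1[N:1]=[C:4](C(F)(F)F)[C@@:8](C)(C=O)[CH2:7]1`. The step drawn here, read from left to right, is a 1,3-dipolar cycloaddition of a nitrile imine to an alkene.

In `C[N-:6][N+:1]#[C:4]C(F)(F)F` a methyl group sits on N6, which carries the formal negative charge, and a trifluoromethyl group sits on C4. Between them stands N1, with the formal positive charge, singly bonded to N6 on one side and triply bonded to C4 on the other. So the two ends of this molecule are N6 and C4, and each bears one substituent. The alkene, `[CH2:7]=[C:8](C)C=O`, is an aldehyde with its carbon-carbon double bond next to the carbonyl group. C8 is the substituted end of that double bond: it bears a methyl group and the formyl group. C7 is a bare methylene end with two hydrogens.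

Two bonds form: C4-C8 joins the carbon bearing the trifluoromethyl group to the substituted alkene carbon, and N6-C7 joins the nitrogen bearing the methyl group to the methylene end. C8-C7 drops to a single bond. C4-N1, drawn triple in `C[N-][N+]#CC(F)(F)F`, is drawn double in `CN1C[C@](C)(C=O)C(C(F)(F)F)=N1`. At the saddle point the reacting atoms form a ring of five atoms, and the carbonyl of the formyl group is s-cis to the reacting C8-C7 double bond.

The product has a new five-membered ring of N6, N1, C4, C8 and C7, and it is drawn with no formal charges. N6 now bears its methyl group, N1 and C7, and C8 has four carbon neighbours: methyl, formyl, C4 and C7.

Electronic energies in the gas phase, barriers from the complex of the two partners; both levels on geometries from B3LYP-D3(BJ)/def2-SVP. Counted from the separated molecules this step's barrier at B3LYP-D3(BJ)/def2-SVP is 1.4 kcal/mol: the two first bind to a complex 5.6 kcal/mol below them, and it is from that complex that the climb to the saddle point starts; so the barriers here count from it. One caution: in a basis of this size each partner borrows the other's basis functions once the two are close, which lowers the complex and the transition state by a few kcal/mol against the separated molecules (basis-set superposition). At B3LYP-D3(BJ)/def2-SVP this step's barrier is 7.0 kcal/mol, at B3LYP-D3(BJ)/def2-TZVP 8.6 kcal/mol: a move by +1.6 kcal/mol. Among the 285 steps of its class computed alike the median move is +0.7 kcal/mol; between +0.1 kcal/mol and +1.5 kcal/mol lie eight of ten: this step lies over the upper end of that span. For a next step of this class computed alike: add the class's median to the barrier at B3LYP-D3(BJ)/def2-SVP and allow for 0.8 kcal/mol: in eight of ten or more of these steps the sum lay that near the barrier at B3LYP-D3(BJ)/def2-TZVP. For this step the sum did not come within the allowance: 7.7 kcal/mol, 0.9 kcal/mol from its barrier at B3LYP-D3(BJ)/def2-TZVP; with nothing added the two barriers lie 1.6 kcal/mol apart; this step is one of the 285 steps counted.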